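In the open chain of `C/[CH:9]=[C:3](\O)C[C:4](N)=[O:6]>>C[CH:9]1[O:6][C:4]2(N)C[C:3]21O`, a hydroxyl group sits on C3, an amino group sits on C4, and a methylene carbon links these two atoms. A carbon-carbon bond forms, a carbon-oxygen bond forms, a carbon-carbon double bond becomes a single bond and a carbon-oxygen double bond becomes a single bond: this step and the other members of its class, steps that start from one molecule, taken from a public data set and computed anew, share this pattern of bonds. In the steps of one class the same bonds change and the same ones share an atom; the members have at most 9 non-hydrogen atoms. The reactant is an enol and a primary amide in one chain; it holds no ring, and the enol double bond and the amide carbonyl are its two unsaturated sites. C3 is double-bonded to C9, which carries a hydrogen and a methyl group. C4 is the amide carbonyl carbon, double-bonded to O6. C4-C3 forms across the methylene link, joining the enol carbon to the carbonyl carbon. C9-O6 forms between the other enol carbon and the carbonyl oxygen. C3-C9 drops to a single bond, and C4-O6 drops to a single bond. The product is bicyclic: a three-membered ring of C3, C4 and the methylene carbon shares C4-C3 with a four-membered ring of C3, C4, O6 and C9. C3 now bears the hydroxyl group at one ring fusion, C4 bears the amino group and O6 at the other, and C9 bears the methyl group and O6, now an ether oxygen. The two barriers told here count from the minimum at the reactant end of the path; in this class one molecule passes through the saddle point; all at B3LYP-D3(BJ)/def2-SVP in the gas phase, the geometries and harmonic frequencies too. No vibration is ever at rest; what all of them keep at absolute zero is the zero-point energy, and its change enters the barrier. This step has an electronic barrier of 78.3 kcal/mol; with zero-point energy it stands at 76.6 kcal/mol: a correction of -1.7 kcal/mol. Four in five of 107 counted steps of the class show a correction from -2.5 kcal/mol to -1.0 kcal/mol, median -1.6 kcal/mol; this step's correction lies inside that range. To estimate a further step of this class, take 1.6 kcal/mol off its electronic barrier and expect to be within 0.9 kcal/mol, as for at least four in five counted steps. Applied here the rule yields 76.7 kcal/mol, the calculation 76.6 kcal/mol; that leaves 0.1 kcal/mol, which is inside the margin.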